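In `COC(=O)[c:2]1nc[cH:9][n:7][n:6]1.Cl[C:5]#[CH:8]>>COC(=O)[c:2]1nc[cH:9][c:5](Cl)[cH:8]1.[N:7]#[N:6]` the methyl ester group stands on C2 of the six-membered triazine ring of `COC(=O)[c:2]1nc[cH:9][n:7][n:6]1`, and C2 is bonded to N6 and to an unlabelled ring nitrogen. C9, the other reacting carbon of that ring, bears a hydrogen and is bonded to N7 and to an unlabelled ring carbon, while N6 and N7 are neighbours in the ring. The other molecule, `[CH:8]#[C:5]Cl`, is an alkyne with chlorine on C5 and hydrogen on C8. The step drawn here, read from left to right, is a Diels-Alder reaction of a triazine or pyridazine with an alkyne in which dinitrogen leaves in the same kinetic step. From the saddle point the path followed at this level leads down to the aromatic ring and dinitrogen and passes the bicyclic adduct's geometry without stopping at a minimum. Two bonds form in the drawing, C2-C8 and C9-C5: the hydrogen-bearing alkyne carbon C8 joins the ester-bearing C2, and the chlorine-bearing alkyne carbon C5 joins C9. Two bonds break, C2-N6 and N7-C9, and N6 and N7 leave the ring as dinitrogen, `N#N`. The new ring, `COC(=O)[c:2]1[cH:8][c:5](Cl)[cH:9]cn1`, is a pyridine: C8 now stands between C2 and C5 and bears hydrogen, and C5 stands between C8 and C9 and bears chlorine. In this class two molecules meet at the saddle point; level, geometries and harmonic frequencies: B3LYP-D3(BJ)/def2-SVP, gas phase; both barriers count from the separated molecules. A barrier with zero-point energy is the electronic barrier plus the change in the energy that vibrations retain at absolute zero. With zero-point energy the barrier of this step reads 19.5 kcal/mol, in electronic energy 18.9 kcal/mol: they differ by the correction, +0.6 kcal/mol. 40 steps of the class are counted: their median correction is +0.7 kcal/mol, and four of five run from +0.4 kcal/mol to +1.1 kcal/mol; this step's correction lies inside that range. With 0.7 kcal/mol added, the electronic barrier met the barrier with zero-point energy within 0.4 kcal/mol in at least four of five counted steps; the same serves for a further step of the class. For this step the sum is 19.6 kcal/mol, the computed barrier 19.5 kcal/mol: a gap of 0.1 kcal/mol, inside the margin.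

How often such an estimate holds was counted on some computed cases of the class; for further cases it may hold less often.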